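Drawn with its labels, the step is `C/[N+:2]([O-:1])=[CH:6]/c1ccccc1F.C[C:9]#[C:7]CC#N>>C[N:2]1[O:1][C:7](CC#N)=[C:9](C)[C@@H:6]1c1ccccc1F`. On the nitrone, N2 bears a methyl group and O1, and C6 bears a hydrogen and an ortho-fluorophenyl ring. On the alkyne, C9 bears a methyl group and C7 a cyanomethyl group. As drawn, from left to right, this step is a 1,3-dipolar cycloaddition of a nitrone to an alkyne. The new bonds are C6-C9 and O1-C7, and they close a ring of five atoms: O1, N2, C6, C9 and C7. C9-C7 drops to a double bond and C6-N2 drops to a single bond.

From these structures the forecaster reasoned that the barrier would arise mainly from distorting the linear alkyne and the planar nitrone toward the ring geometry. It expected a further cost from the lost conjugation between the nitrone and the fluorophenyl ring. The forecaster judged the alkyne unactivated, with neither the methyl nor the cyanomethyl group conjugated to the triple bond. The cyano group was thought to lower the barrier only slightly. The forecaster thought the ortho-fluorine too remote to matter much. A barrier above that of a nitrone adding to an activated terminal alkyne was expected. The forecaster reasoned that converting a triple bond into a double bond and a carbon-nitrogen double bond into two sigma bonds would make the step exothermic. The lost conjugation should offset some of that energy.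

Energies are given in electronic energy at ωB97M-V/def2-TZVP//B3LYP-D3(BJ)/def2-SVP in the gas phase and a barrier is counted from the separated molecules, unless something else is named. On this footing the calculation gives a 14.3 kcal/mol barrier at ωB97M-V/def2-TZVP//B3LYP-D3(BJ)/def2-SVP in the gas phase, in electronic energy, above the separated molecules. The blind forecast of 19.0 kcal/mol for the barrier in electronic energy above the separated molecules at ωB97M-V/def2-TZVP//B3LYP-D3(BJ)/def2-SVP in the gas phase proved 4.7 kcal/mol too high.

Zero-point energy is the first term to enter, with a 15.2 kcal/mol barrier at ωB97M-V/def2-TZVP//B3LYP-D3(BJ)/def2-SVP in the gas phase, in electronic energy with zero-point energy, above the separated molecules. At B3LYP-D3(BJ)/def2-SVP in the gas phase, electronic energy with zero-point energy in place of electronic energy moves the barrier, counted from the separated molecules, by 0.9 kcal/mol: the two values count as about the same. Enthalpy comes next, with a 14.7 kcal/mol barrier at ωB97M-V/def2-TZVP//B3LYP-D3(BJ)/def2-SVP in the gas phase, in enthalpy, above the separated molecules. At B3LYP-D3(BJ)/def2-SVP in the gas phase, enthalpy in place of electronic energy moves the barrier, counted from the separated molecules, by 0.4 kcal/mol: the two values count as about the same. The free energy of activation is the Gibbs free energy of the saddle point minus that of the separated molecules at a stated temperature and standard state, the quantity that enters the rate constant. The saddle point then stands at a 28.7 kcal/mol barrier at ωB97M-V/def2-TZVP//B3LYP-D3(BJ)/def2-SVP in the gas phase, in free energy (harmonic, 1 atm), above the separated molecules. At B3LYP-D3(BJ)/def2-SVP in the gas phase, free energy (harmonic, 1 atm) in place of electronic energy raises the barrier, counted from the separated molecules, by 14.4 kcal/mol. The treatment of the low modes brings a 29.5 kcal/mol barrier at ωB97M-V/def2-TZVP//B3LYP-D3(BJ)/def2-SVP in the gas phase, in free energy (low modes after Grimme, 1 atm), above the separated molecules. At B3LYP-D3(BJ)/def2-SVP in the gas phase, free energy (low modes after Grimme, 1 atm) in place of electronic energy raises the barrier, counted from the separated molecules, by 15.2 kcal/mol. The standard state comes last, with a 26.8 kcal/mol barrier at ωB97M-V/def2-TZVP//B3LYP-D3(BJ)/def2-SVP in the gas phase, in free energy (harmonic, 1 M), above the separated molecules and a 27.7 kcal/mol barrier at ωB97M-V/def2-TZVP//B3LYP-D3(BJ)/def2-SVP in the gas phase, in free energy (low modes after Grimme, 1 M), above the separated molecules. At B3LYP-D3(BJ)/def2-SVP in the gas phase, free energy (harmonic, 1 M) in place of electronic energy raises the barrier, counted from the separated molecules, by 12.5 kcal/mol. At B3LYP-D3(BJ)/def2-SVP in the gas phase, free energy (low modes after Grimme, 1 M) in place of electronic energy raises the barrier, counted from the separated molecules, by 13.4 kcal/mol.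

The step leads to the five-membered ring. The path ends at a reaction energy of -38.2 kcal/mol at ωB97M-V/def2-TZVP//B3LYP-D3(BJ)/def2-SVP in the gas phase, in electronic energy, between the minima at the two ends of the path. Beside it stands a reaction energy of -31.3 kcal/mol at B3LYP-D3(BJ)/def2-SVP in the gas phase, in electronic energy, between the minima at the two ends of the path. The separated molecules give a reaction energy of -48.2 kcal/mol at ωB97M-V/def2-TZVP//B3LYP-D3(BJ)/def2-SVP in the gas phase, in electronic energy, between the separate, relaxed molecules of the two sides. The blind forecast of -42.0 kcal/mol for the reaction energy in electronic energy between the separate, relaxed molecules of the two sides at ωB97M-V/def2-TZVP//B3LYP-D3(BJ)/def2-SVP in the gas phase proved 6.2 kcal/mol too high.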